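`Clc1ccccc1[C@H:6]([CH:7]=[CH2:9])[O:4][C:8](C(Cl)(Cl)Cl)=[NH:2]`

Start with the bonds that have to be made and broken: you find them by reading N2-C9 and O4-C6 off the reaction as drawn, `Clc1ccccc1[C@H:6]([CH:7]=[CH2:9])[O:4][C:8](C(Cl)(Cl)Cl)=[NH:2]>>Clc1ccccc1/[CH:6]=[CH:7]\[CH2:9][NH:2][C:8](C(Cl)(Cl)Cl)=[O:4]`. As drawn, from left to right, this step is a [3,3]-sigmatropic rearrangement of an allylic imidate to an amide (the Overman type).

What are you looking at on the left? C6 is a stereocentre, and it carries one hydrogen, the oxygen O4, a phenyl ring with chlorine on the ring carbon next to the point of attachment, and a vinyl group made of C7 and its methylene end C9. O4 is joined to C8, which bears a trichloromethyl group and a double bond to N2, and N2 has one hydrogen of its own.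

What happens at the nitrogen? N2-C9 forms, and N2-C8 drops to a single bond. And at the oxygen? O4-C6 breaks, and C8-O4 rises to a double bond, giving the carbonyl of the amide on the right. Between these two ends, C7-C9 drops to a single bond and C6-C7 rises to a double bond. C6 has stopped being a stereocentre: it is a doubly bonded carbon with one hydrogen and the chlorinated ring, and you see that ring and C9 drawn on the same side of the new double bond. At the saddle point, N2, C8, O4, C6, C7 and C9 form a ring of six atoms, a chair.

The zero of every barrier is the reactant at its lowest located minimum; the structures are the gas-phase ones throughout, and a solvent model is laid on them in single-point calculations; every barrier here is an electronic energy at B3LYP-D3(BJ)/def2-SVP. This step's barrier is 30.7 kcal/mol in the gas phase and 29.1 kcal/mol in a conductor-like polarizable continuum model of toluene, and the shift is -1.6 kcal/mol. Among the steps counted for the class, 395 in all, the barrier shifts by a median of -1.0 kcal/mol, in eight of ten steps by -1.7 kcal/mol to -0.2 kcal/mol; this step, itself counted, lies within that span. If a further step of this class is in question, the estimate of the barrier in the conductor-like model of toluene is the value in the gas phase less 1.0 kcal/mol; the margin on that is 0.8 kcal/mol (so far does the span reach from its median); the margin tells how well the one medium's barrier can stand in for the other's, nothing on the continuum model's accuracy; more than half of the median shift is margin here (0.8 kcal/mol of 1.0 kcal/mol): the direction carries to a further step, the size much less so. Carried out on this step, the rule gives 30.7 kcal/mol less 1.0 kcal/mol, that is 29.7 kcal/mol; computed in the conductor-like model of toluene, the barrier is 29.1 kcal/mol, and that leaves 0.6 kcal/mol, inside the margin; with nothing taken off the gap would be 1.6 kcal/mol. On the same geometries the more reliable ωB97M-V/def2-TZVP gives this step a gas-phase barrier of 37.8 kcal/mol.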